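`CC(C)/[CH:6]=[S+:3]/[O-:1].c1cc([CH:2]=[CH2:4])co1`

An isopropyl group sits on C6 and a furan ring sits on C2, and you can read both off the drawing: `CC(C)/[CH:6]=[S+:3]/[O-:1].c1cc([CH:2]=[CH2:4])co1>>CC(C)[C@H:6]1[S:3][O:1][CH2:4][C@H:2]1c1ccoc1`. The step drawn here, read from left to right, is a 1,3-dipolar cycloaddition of a sulfine (a thiocarbonyl oxide) to an alkene. This sulfine has two forms, and this step starts from the one with the larger group on carbon across from the oxygen; its barrier and reaction energy count from that form alone.

What else do you find on the left? C6 carries one hydrogen and is double-bonded to S3. S3 bears a formal plus charge and is joined to O1, which bears a formal minus charge. And the partner? It is a vinyl group on a furan ring, a ring of four carbons and one oxygen. C2 is the inner vinyl carbon, with one hydrogen, and it is bonded to a ring carbon one atom away from the ring oxygen. C4 is the methylene end.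

Which bonds must change? Two bonds form: C6-C2 and O1-C4. C6-S3 drops to a single bond, and C2-C4 drops to a single bond. What stands on the right? You get a new neutral ring in which S3 links C6 to O1, and both formal charges are gone. C6 and C2 each keep one hydrogen and their group, and C4 is now a methylene group bonded to O1.

The two barriers told here count from the separated molecules; in this class two molecules meet at the saddle point; all at B3LYP-D3(BJ)/def2-SVP, geometries and harmonic frequencies too, as ideal gases at 298.15 K and 1 atm each. From electronic to Gibbs free energy a barrier adds three changes: zero-point energy, thermal enthalpy, and entropy times minus the temperature. The electronic barrier of this step, 7.8 kcal/mol, becomes 22.9 kcal/mol in free energy: the correction amounts to +15.1 kcal/mol. The entropy term alone comes to +14.3 kcal/mol: at the saddle point two molecules move as one unit, and free motion has turned into vibration. Counted over 491 of the class's steps, the correction has a median of +14.9 kcal/mol; the middle four fifths reach from +14.0 kcal/mol to +15.8 kcal/mol; the step told here lies inside that range. An estimate for a further step of the class: its electronic barrier and 14.9 kcal/mol on top, give or take 0.9 kcal/mol; at least four counted steps in five bear that out. Tried on this step: 7.8 kcal/mol and 14.9 kcal/mol add up to 22.7 kcal/mol; the calculation gives 22.9 kcal/mol: 0.2 kcal/mol off, inside the margin. Oxidised sulfur needs a larger basis than def2-SVP. This step's electronic barrier is better taken from ωB97M-V/def2-TZVP, which on the same geometries gives 19.4 kcal/mol.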